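Which groups sit on the reacting atoms? In `COC(=O)[CH:2]=[N+:6]=[N-:3].COC(=O)CC[C:7]#[CH:9]>>COC(=O)CC[C:7]1=[CH:9][C@H:2](C(=O)OC)[N:6]=[N:3]1`, C2 carries one hydrogen and an ester group and is bonded to N6, which is bonded to the terminal N3. C9 is the alkyne carbon that keeps its hydrogen, and C7 is the alkyne carbon bearing a chain that ends in a second ester group. Two bonds form, C2-C9 and N3-C7. C2-N6 drops to a single bond, and C7-C9 drops from a triple to a double bond. The product is drawn with a five-membered ring.

The step drawn here, read from left to right, is a 1,3-dipolar cycloaddition of a diazo compound to an alkyne.

What could be said from these structures alone? The forecaster reasoned that the ester group on C2 would pull electron density from that carbon and make the dipole a poorer nucleophile. The forecaster judged the alkyne to be essentially unactivated, with a distant ester group. The forecaster concluded that no strong match between the partners should exist. The forecaster reasoned that trading pi bonds for sigma bonds should make the reaction energy negative. The forecaster argued that losing the ester's stabilisation of the dipole should temper that gain.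

A sceptic next asks what a quoted barrier is counted in. The terms have to be fixed: energies are given in electronic energy at ωB97M-V/def2-TZVP//B3LYP-D3(BJ)/def2-SVP in the gas phase and a barrier is counted from the separated molecules, unless something else is named. On those terms the calculation arrives at a barrier that comes to 18.6 kcal/mol in electronic energy above the separated molecules at ωB97M-V/def2-TZVP//B3LYP-D3(BJ)/def2-SVP in the gas phase. For the height of the saddle point, the blind forecast of 22.0 kcal/mol for the barrier in electronic energy above the separated molecules at ωB97M-V/def2-TZVP//B3LYP-D3(BJ)/def2-SVP in the gas phase came out 3.4 kcal/mol too high.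

What does the kind of energy do to that number? Zero-point energy is the next term, and it brings a barrier that comes to 20.2 kcal/mol in electronic energy with zero-point energy above the separated molecules at ωB97M-V/def2-TZVP//B3LYP-D3(BJ)/def2-SVP in the gas phase. Enthalpy comes with a barrier that comes to 19.5 kcal/mol in enthalpy above the separated molecules at ωB97M-V/def2-TZVP//B3LYP-D3(BJ)/def2-SVP in the gas phase. The harmonic free energy gives a barrier that comes to 33.7 kcal/mol in free energy (harmonic, 1 atm) above the separated molecules at ωB97M-V/def2-TZVP//B3LYP-D3(BJ)/def2-SVP in the gas phase. The low modes after Grimme yield a barrier that comes to 34.6 kcal/mol in free energy (low modes after Grimme, 1 atm) above the separated molecules at ωB97M-V/def2-TZVP//B3LYP-D3(BJ)/def2-SVP in the gas phase.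

Which reference state do those figures assume? A standard state is the reference concentration or pressure at which a species is counted, and for a dissolved species it is a fixed molar concentration rather than a fixed gas pressure. Harmonic modes on that molar footing give a barrier that comes to 31.8 kcal/mol in free energy (harmonic, 1 M) above the separated molecules at ωB97M-V/def2-TZVP//B3LYP-D3(BJ)/def2-SVP in the gas phase. The low modes after Grimme on that footing give a barrier that comes to 32.7 kcal/mol in free energy (low modes after Grimme, 1 M) above the separated molecules at ωB97M-V/def2-TZVP//B3LYP-D3(BJ)/def2-SVP in the gas phase.

What does the level of theory do, with the structures left untouched? With the saddle point and the minima on both sides kept as optimised at B3LYP-D3(BJ)/def2-SVP, the barrier in electronic energy above the separated molecules in the gas phase comes to 12.6 kcal/mol at B3LYP-D3(BJ)/def2-SVP, 17.7 kcal/mol at B3LYP-D3(BJ)/def2-TZVP, 12.8 kcal/mol at PBE0-D3(BJ)/def2-SVP, 22.0 kcal/mol at ωB97X-D/def2-TZVP and 18.6 kcal/mol at ωB97M-V/def2-TZVP. Set against the geometry's own level, from B3LYP-D3(BJ)/def2-SVP to B3LYP-D3(BJ)/def2-TZVP//B3LYP-D3(BJ)/def2-SVP the barrier, counted from the separated molecules, rises by 5.1 kcal/mol; both barriers are in electronic energy in the gas phase. A change of functional alone is next: from B3LYP-D3(BJ)/def2-SVP to PBE0-D3(BJ)/def2-SVP//B3LYP-D3(BJ)/def2-SVP the barrier, counted from the separated molecules, moves by 0.2 kcal/mol: the two values count as about the same; both barriers are in electronic energy in the gas phase. In the third comparison, from B3LYP-D3(BJ)/def2-SVP to ωB97X-D/def2-TZVP//B3LYP-D3(BJ)/def2-SVP the barrier, counted from the separated molecules, rises by 9.4 kcal/mol; both barriers are in electronic energy in the gas phase.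

And what of a continuum around the molecules? At B3LYP-D3(BJ)/def2-SVP, in electronic energy, a conductor-like polarizable continuum model of acetonitrile in place of the gas phase raises the barrier, counted from the separated molecules, by 3.4 kcal/mol. Likewise, at B3LYP-D3(BJ)/def2-SVP, in electronic energy, the SMD (solvation model based on density) continuum model of acetonitrile in place of the gas phase raises the barrier, counted from the separated molecules, by 2.4 kcal/mol. Next, at B3LYP-D3(BJ)/def2-SVP, in electronic energy, a conductor-like polarizable continuum model of toluene in place of the gas phase raises the barrier, counted from the separated molecules, by 1.9 kcal/mol. Finally, at B3LYP-D3(BJ)/def2-SVP, in electronic energy, the SMD (solvation model based on density) continuum model of toluene in place of the gas phase raises the barrier, counted from the separated molecules, by 1.4 kcal/mol.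

Where does the step lead? The path closes with a reaction energy that comes to -37.7 kcal/mol in electronic energy between the minima at the two ends of the path at B3LYP-D3(BJ)/def2-SVP in the gas phase. The calculation also has a reaction energy that comes to -42.0 kcal/mol in electronic energy between the minima at the two ends of the path at ωB97M-V/def2-TZVP//B3LYP-D3(BJ)/def2-SVP in the gas phase. The two sides show a reaction energy that comes to -50.2 kcal/mol in electronic energy between the separate, relaxed molecules of the two sides at ωB97M-V/def2-TZVP//B3LYP-D3(BJ)/def2-SVP in the gas phase. The blind forecast of -40.0 kcal/mol for the reaction energy in electronic energy between the separate, relaxed molecules of the two sides at ωB97M-V/def2-TZVP//B3LYP-D3(BJ)/def2-SVP in the gas phase came out 10.2 kcal/mol too high.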